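Bonds to track in `C1CC[C:3]2(C1)[O:4][O:5][O:9][CH2:2]2>>[O+:9]([O-:5])=[CH2:2].C1CC[C:3](=[O:4])C1`: C2-C3 and O5-O4 break, C2-O9 rises to a double bond, and O4-C3 rises to a double bond. As drawn, from left to right, this step is a cycloreversion of a primary ozonide to a carbonyl oxide and a carbonyl compound.

The left side is one molecule, the spiro compound `C1CC[C:3]2(C1)[CH2:2][O:9][O:5][O:4]2`. C3 is the shared atom: it belongs to an all-carbon five-membered ring and to a second five-membered ring that runs C3, O4, O5, O9, C2. The three oxygens form a chain inside that second ring, and C2 is a methylene carbon. The right side has two molecules. One is the carbonyl oxide `[CH2:2]=[O+:9][O-:5]`: C2 bears two hydrogens, O9 carries the formal positive charge, and O5 carries the formal negative charge and is bonded to O9 alone. The other is the ketone `[O:4]=[C:3]1CCCC1`, cyclopentanone, with C3 as its carbonyl carbon and O4 as its carbonyl oxygen.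

The energies are electronic, in the gas phase; by reaction energy is meant the difference between the separate, relaxed molecules of the two sides; the geometries come from B3LYP-D3(BJ)/def2-SVP and stay the same at both levels. For this step the calculation gives a reaction energy of -4.0 kcal/mol at B3LYP/def2-SVP and of 0.6 kcal/mol at B3LYP-D3(BJ)/def2-SVP; the shift is +4.6 kcal/mol; the two levels give the reaction energy opposite signs. Within the class, over 31 counted steps, the shift has a median of +4.4 kcal/mol, eight of ten from +3.4 kcal/mol to +5.3 kcal/mol; this step is among those counted and lies inside that span. For a further step of this class, its reaction energy at B3LYP/def2-SVP plus 4.4 kcal/mol stands for the one at B3LYP-D3(BJ)/def2-SVP, give or take 1.0 kcal/mol (how far that span reaches from its median); it is the shift's spread that the margin measures: how near either level comes to the true value is another matter. For this step the rule yields -4.0 kcal/mol plus 4.4 kcal/mol, that is 0.4 kcal/mol; the calculation at B3LYP-D3(BJ)/def2-SVP has 0.6 kcal/mol; the two values lie 0.2 kcal/mol apart, inside the margin.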